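`CS[C:2]1=[CH:5][C@@H:9]2[CH:8]=[C:4](c3ccccc3)[C@H:7]1[C:11](=O)[O:10]2`

In the reactant the carbonyl carbon C11 is bonded to C7 and the ring oxygen O10 is bonded to C9, so an ester bridge spans the six-membered carbon ring. C7 stands between C2, which carries the methylthio group, and C4, which carries the phenyl group. C9 stands between C5 and C8, the two ring carbons that bear only hydrogen among the drawn double-bond partners of C2 and C4. The step as drawn is `CS[C:2]1=[CH:5][C@@H:9]2[CH:8]=[C:4](c3ccccc3)[C@H:7]1[C:11](=O)[O:10]2>>O=[C:11]=[O:10].CS[c:2]1[cH:7][c:4](-c2ccccc2)[cH:8][cH:9][cH:5]1`. The step drawn here, read from left to right, is a retro-Diels-Alder loss of carbon dioxide from the bicyclic adduct of a 2-pyrone and an alkyne. The bonds that break are C7-C11 and C9-O10. The bridge leaves as carbon dioxide, and the carbon ring becomes a benzene ring bearing the methylthio and phenyl groups.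

The forecaster pictured both bonds stretching in a single transition state. The forecaster reasoned that C9-O10 should lengthen ahead of C7-C11, with the ester carbonyl stabilising the oxygen end. The forecaster argued that conjugation of the methylthio and phenyl groups with the ring double bonds should ease the barrier. The release of a stable small molecule and the creation of an aromatic ring should likewise ease the climb. The forecaster reasoned that the aromatic ring and carbon dioxide would place the products below the reactant.

A figure for the climb needs a convention: unless something else is named, an energy here is an electronic energy at ωB97M-V/def2-TZVP on geometries from B3LYP-D3(BJ)/def2-SVP in the gas phase, and a barrier is counted from the reactant at its lowest located minimum. The saddle point stands at a 17.3 kcal/mol barrier in electronic energy above the reactant at its lowest located minimum at ωB97M-V/def2-TZVP//B3LYP-D3(BJ)/def2-SVP in the gas phase. The blind forecast of 26.0 kcal/mol for the barrier in electronic energy above the reactant at its lowest located minimum at ωB97M-V/def2-TZVP//B3LYP-D3(BJ)/def2-SVP in the gas phase was 8.7 kcal/mol too high.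

The bare electronic energy is the first rung of a ladder. Next comes a 15.7 kcal/mol barrier in electronic energy with zero-point energy above the reactant at its lowest located minimum at ωB97M-V/def2-TZVP//B3LYP-D3(BJ)/def2-SVP in the gas phase. The rung after that is a 15.8 kcal/mol barrier in enthalpy above the reactant at its lowest located minimum at ωB97M-V/def2-TZVP//B3LYP-D3(BJ)/def2-SVP in the gas phase. The free energy enters as a 15.8 kcal/mol barrier in free energy (harmonic, 1 atm) above the reactant at its lowest located minimum at ωB97M-V/def2-TZVP//B3LYP-D3(BJ)/def2-SVP in the gas phase. Treating the low modes differently gives a 15.7 kcal/mol barrier in free energy (low modes after Grimme, 1 atm) above the reactant at its lowest located minimum at ωB97M-V/def2-TZVP//B3LYP-D3(BJ)/def2-SVP in the gas phase. The standard state of a free energy for dissolved species is the reference concentration to which every species is referred. On that reference the calculation has a 15.8 kcal/mol barrier in free energy (harmonic, 1 M) above the reactant at its lowest located minimum at ωB97M-V/def2-TZVP//B3LYP-D3(BJ)/def2-SVP in the gas phase. The last rung is a 15.7 kcal/mol barrier in free energy (low modes after Grimme, 1 M) above the reactant at its lowest located minimum at ωB97M-V/def2-TZVP//B3LYP-D3(BJ)/def2-SVP in the gas phase.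

Now the level of theory. With the saddle point and the minima on both sides kept as optimised at B3LYP-D3(BJ)/def2-SVP, the barrier in electronic energy above the reactant at its lowest located minimum in the gas phase comes to 12.4 kcal/mol at B3LYP-D3(BJ)/def2-SVP, 12.3 kcal/mol at B3LYP/6-31G(d), 11.6 kcal/mol at B3LYP-D3(BJ)/6-31G(d) and 17.3 kcal/mol at ωB97M-V/def2-TZVP. Set against B3LYP-D3(BJ)/def2-SVP, B3LYP/6-31G(d)//B3LYP-D3(BJ)/def2-SVP moves the barrier, counted from the reactant at its lowest located minimum, by 0.1 kcal/mol, which counts as about the same, both in electronic energy in the gas phase. Set against B3LYP-D3(BJ)/def2-SVP, B3LYP-D3(BJ)/6-31G(d)//B3LYP-D3(BJ)/def2-SVP moves the barrier, counted from the reactant at its lowest located minimum, by 0.8 kcal/mol, which counts as about the same, both in electronic energy in the gas phase.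

Going from the gas phase to a conductor-like polarizable continuum model of acetonitrile at B3LYP-D3(BJ)/def2-SVP, in electronic energy, lowers the barrier, counted from the reactant at its lowest located minimum, by 1.7 kcal/mol. Going from the gas phase to the SMD (solvation model based on density) continuum model of acetonitrile at B3LYP-D3(BJ)/def2-SVP, in electronic energy, lowers the barrier, counted from the reactant at its lowest located minimum, by 1.2 kcal/mol. Going from the gas phase to a conductor-like polarizable continuum model of toluene at B3LYP-D3(BJ)/def2-SVP, in electronic energy, moves the barrier, counted from the reactant at its lowest located minimum, by 0.8 kcal/mol, which counts as about the same. Going from the gas phase to the SMD (solvation model based on density) continuum model of toluene at B3LYP-D3(BJ)/def2-SVP, in electronic energy, moves the barrier, counted from the reactant at its lowest located minimum, by 0.5 kcal/mol, which counts as about the same.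

The last question is where the step leads. The step closes with a reaction energy in electronic energy between the minima at the two ends of the path at ωB97M-V/def2-TZVP//B3LYP-D3(BJ)/def2-SVP in the gas phase that comes to -44.5 kcal/mol. The same path has a reaction energy in electronic energy between the minima at the two ends of the path at B3LYP-D3(BJ)/def2-SVP in the gas phase that comes to -49.8 kcal/mol. There is also a reaction energy in electronic energy between the separate, relaxed molecules of the two sides at ωB97M-V/def2-TZVP//B3LYP-D3(BJ)/def2-SVP in the gas phase that comes to -40.0 kcal/mol. The blind forecast of -42.0 kcal/mol for the reaction energy in electronic energy between the separate, relaxed molecules of the two sides at ωB97M-V/def2-TZVP//B3LYP-D3(BJ)/def2-SVP in the gas phase was 2.0 kcal/mol too low, which counts as a hit.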